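`O=[c:3]1[o:6][n:8][c:1](-[c:9]2ccc(-c3cccc(F)c3)cc2)[o:4]1`

C9-N8 forms, C9-C1 breaks, N8-O6 breaks and C3-O4 breaks in this reaction: `O=[c:3]1[o:6][n:8][c:1](-[c:9]2ccc(-c3cccc(F)c3)cc2)[o:4]1>>O=[C:3]=[O:6].Fc1cccc(-c2cc[c:9]([N:8]=[C:1]=[O:4])cc2)c1`. The step drawn here, read from left to right, is a loss of carbon dioxide from a dioxazolone to an isocyanate (the Lossen type).

One neutral molecule stands on the left and two neutral molecules stand on the right, with no formal charge drawn on any atom. The reactant holds a five-membered ring of C3, O6, N8, C1 and O4, in that order, with O4 joined back to C3. C3 lies between the two ring oxygens, O6 and O4, and carries a carbonyl oxygen outside the ring, an atom without a label. N8 is the ring nitrogen, bonded to O6 and to C1, and it carries no substituent. C1 lies between N8 and O4 and carries the aryl group through C9, a carbon of a benzene ring. Para to C9 on that ring stands a second benzene ring, with a fluorine meta to the link between the two rings. No bond in the second ring changes.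

Breaking N8-O6 and C3-O4 opens the five-membered ring and splits it into two molecules. C9-C1 breaks as well, which takes the aryl group off carbon. C9-N8 is the new bond, and the aryl group now stands on nitrogen. O6-C3 rises to a double bond, and C3 leaves with its two oxygens as carbon dioxide. C1-O4 rises to a double bond, and C1 now bears N8 and O4 alone, which gives the isocyanate.

The geometries come from B3LYP-D3(BJ)/def2-SVP; the barriers, electronic energies in the gas phase, count from the reactant at its lowest located minimum. 42.1 kcal/mol at B3LYP-D3(BJ)/def2-SVP, 45.1 kcal/mol at ωB97M-V/def2-TZVP: this step's barrier moves by +3.0 kcal/mol between the two. Over 132 steps of the class, computed alike, that change has a median of +3.4 kcal/mol; its middle eight tenths run from +2.7 kcal/mol to +4.7 kcal/mol: this step lies inside that span. What to allow for on a next step of this class computed alike: 1.3 kcal/mol around the barrier at B3LYP-D3(BJ)/def2-SVP with the class's median added, as in eight of ten or more of these steps. On this step itself 42.1 kcal/mol with the median added gives 45.5 kcal/mol, 0.4 kcal/mol from the 45.1 kcal/mol at ωB97M-V/def2-TZVP: within that allowance.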